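What changes in this reaction, `CS[C:4]([O:8][CH2:1][C:6](c1ccncc1)=[CH2:2])=[S:5]>>CS[C:4](=[O:8])[S:5][CH2:2][C:6](c1ccncc1)=[CH2:1]`, and how far does its barrier depend on the kind of calculation?

Let us take it patiently: S5-C2 forms and O8-C1 breaks. As drawn, from left to right, this step is a concerted [3,3] rearrangement of an O-allylic thiono compound to the S-allylic thiolo compound.

Look at the reactant from C4 outward. C4 is a thiocarbonyl carbon: it bears a methylthio group, a double bond to S5 and a single bond to O8. O8 is joined to C1, a methylene carbon, and C1 is joined to C6. C6 bears a pyridine ring, attached through the ring carbon opposite the nitrogen, and a double bond to C2, a terminal methylene carbon.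

In the product, C4-O8 rises to a double bond and S5-C4 drops to a single bond. C4 is now a carbonyl carbon bearing the methylthio group, O8 and S5. C1-C6 rises to a double bond and C6-C2 drops to a single bond. C1 is now the terminal methylene carbon, and C2 is a methylene carbon lying between S5 and C6.

Counted from the reactant at its lowest located minimum: electronic energies, gas phase, geometries from B3LYP-D3(BJ)/def2-SVP throughout. This step's barrier is 24.8 kcal/mol at B3LYP-D3(BJ)/def2-SVP and 29.2 kcal/mol at ωB97M-V/def2-TZVP: it moves by +4.4 kcal/mol. For that change the class's median is +5.1 kcal/mol over 201 steps computed alike; eight of ten lie between +4.1 kcal/mol and +5.8 kcal/mol; this step lies inside that span. The rule to carry over to a next step of this class computed alike: barrier at B3LYP-D3(BJ)/def2-SVP plus the class's median gives the barrier at ωB97M-V/def2-TZVP, within 1.0 kcal/mol for eight of ten or more of the steps counted. For this step the sum of 24.8 kcal/mol and the median is 29.9 kcal/mol; the barrier at ωB97M-V/def2-TZVP is 29.2 kcal/mol, 0.7 kcal/mol away, within the allowance; without the median the distance is 4.4 kcal/mol. This step is one of the 201 steps counted.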